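Start with the bonds, class. In `[H]/[N:6]=[N:8]\[C:5](N)=[CH:7]\C` one new bond is needed: C7-N6 forms. Nothing is broken outright. Read along the chain and you find N6 doubly bonded to N8, N8 singly bonded to C5, and C5 doubly bonded to C7. Now look at the product, `C[CH:7]1[NH:6][N:8]=[C:5]1N`. There N8-N6 drops to a single bond. C5-N8 rises to a double bond. C5-C7 drops to a single bond. What does that make of the chain? Its two ends are joined, so a ring closes, and the amino group on C5 and the methyl group on C7 stay where they were.

What does the saddle point look like? The reacting atoms N6, N8, C5 and C7 form a ring of four atoms there. The saddle point and the minima on both sides of it were optimised at B3LYP-D3(BJ)/def2-SVP; every other level you will meet is a single point on those structures.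

Two questions are open. How high is the barrier? And how far does the number differ when you change the level? Before any energy you need the convention: the level is B3LYP-D3(BJ)/def2-SVP in the gas phase and the energies are given in electronic energy, unless something else is named; a barrier is counted from the minimum at the reactant end of the path.

Take the barriers, then, level by level: with the saddle point and the minima on both sides kept as optimised at B3LYP-D3(BJ)/def2-SVP, the barrier in electronic energy above the minimum at the reactant end of the path in the gas phase comes to 37.1 kcal/mol at B3LYP-D3(BJ)/def2-SVP, 37.2 kcal/mol at B3LYP/def2-SVP and 37.8 kcal/mol at ωB97M-V/def2-TZVP.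

Next the reaction energies. At the geometry's own level the ring closure comes with a -0.4 kcal/mol reaction energy in electronic energy between the minima at the two ends of the path at B3LYP-D3(BJ)/def2-SVP in the gas phase. The same functional minus its dispersion term yields a -0.7 kcal/mol reaction energy in electronic energy between the minima at the two ends of the path at B3LYP/def2-SVP//B3LYP-D3(BJ)/def2-SVP in the gas phase. The third level returns a -4.0 kcal/mol reaction energy in electronic energy between the minima at the two ends of the path at ωB97M-V/def2-TZVP//B3LYP-D3(BJ)/def2-SVP in the gas phase.

Now the shifts of the barrier, in the same order of levels. To begin, set against B3LYP-D3(BJ)/def2-SVP, B3LYP/def2-SVP//B3LYP-D3(BJ)/def2-SVP moves the barrier, counted from the minimum at the reactant end of the path, by 0.1 kcal/mol, which counts as about the same, both in electronic energy in the gas phase. And for the remaining level, set against B3LYP-D3(BJ)/def2-SVP, ωB97M-V/def2-TZVP//B3LYP-D3(BJ)/def2-SVP moves the barrier, counted from the minimum at the reactant end of the path, by 0.7 kcal/mol, which counts as about the same, both in electronic energy in the gas phase.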